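The bonds to make and break, named by their atom labels, are read off this drawing: `COC(=O)[C:8](C(=O)OC)([CH3:6])[O:3][C:4](SC)=[S:5]>>COC(=O)[C:8](C(=O)OC)=[CH2:6].CS[C:4](=[O:3])[SH:5]`. The step drawn here, read from left to right, is a Chugaev elimination.

The whole step starts from one molecule, `COC(=O)[C:8]([CH3:6])([O:3][C:4](=[S:5])SC)C(=O)OC`, and no second reagent appears on the left of the arrow. C8 is the centre of that molecule. It carries four groups: two methyl ester groups, the methyl group C6 with its three hydrogens, one of them named H6, and the oxygen O3. C8 itself bears no hydrogen. O3 links C8 to C4. Besides O3, C4 bears a methylthio group and a double bond to the sulfur S5. Read along the chain, the reacting atoms are H6, C6, C8, O3, C4 and S5. The two ester groups and the methylthio group stay as drawn: none of their bonds is among those that change.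

One bond forms, H6-S5, and two break, H6-C6 and C8-O3. The bond C6-C8 rises to a double bond. O3-C4 rises to a double bond as well, and C4-S5 drops to a single bond. All of this belongs to the same step. At the saddle point of this step the reacting atoms form a ring of six atoms.

The one molecule has become two. The first, `[CH2:6]=[C:8](C(=O)OC)C(=O)OC`, is new as an alkene: its methylene end C6 bears two hydrogens, and C8 bears the two ester groups and no oxygen. The second, `CS[C:4](=[O:3])[SH:5]`, has O3 as a carbonyl oxygen on C4, next to the methylthio group, and H6 as a thiol hydrogen on S5.

In this class one molecule passes through the saddle point; level, geometries and harmonic frequencies: B3LYP-D3(BJ)/def2-SVP; an ideal gas, 298.15 K, 1 atm; barriers count from the reactant at its lowest located minimum. A Gibbs free energy of activation adds to the electronic barrier the changes in zero-point energy, thermal enthalpy and, times minus the temperature, entropy. In electronic energy 35.6 kcal/mol, in free energy 32.2 kcal/mol: this reaction's correction comes to -3.4 kcal/mol. Over 109 counted reactions of the class: a median of -4.8 kcal/mol, -5.9 kcal/mol to -3.2 kcal/mol for four in five; here it lies inside that range. For a further reaction of the class: its electronic barrier less 4.8 kcal/mol, margin 1.6 kcal/mol: enough in at least four of five counted reactions. 35.6 kcal/mol less 4.8 kcal/mol leaves 30.8 kcal/mol; computed: 32.2 kcal/mol; the gap, 1.4 kcal/mol, lies inside the margin. With the geometries unchanged, a better level, ωB97M-V/def2-TZVP, gives this step an electronic barrier of 43.9 kcal/mol.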